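`N#C[C:8]#[N+:6][O-:5].COC(=O)[C:9](CO)=[CH2:1]`

Bonds to make and unmake, by label, are C8-C1, O5-C9, C8-N6 and C1-C9, all read off this reaction: `N#C[C:8]#[N+:6][O-:5].COC(=O)[C:9](CO)=[CH2:1]>>COC(=O)[C@@:9]1(CO)[O:5][N:6]=[C:8](C#N)[CH2:1]1`. The step drawn here, read from left to right, is a 1,3-dipolar cycloaddition of a nitrile oxide to an alkene.

Left-hand partner, the nitrile oxide `N#C[C:8]#[N+:6][O-:5]`: its reacting chain runs C8, N6, O5, with a triple bond C8-N6 and a single bond N6-O5 as drawn. N6 carries a formal positive charge and O5 a formal negative one. C8 has one substituent, a cyano group, and that group's own triple bond stays as it is in the product. The alkene is `[CH2:1]=[C:9](CO)C(=O)OC`, with its double bond between C1 and C9. C1 is a methylene end with two hydrogens and nothing else on it. C9 carries two groups, a methyl ester joined through its carbonyl carbon and a hydroxymethyl group. Neither group has a bond on the list of changes.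

Now the changes. C8-C1 forms, joining the carbon of the nitrile oxide to the methylene end. O5-C9 forms, joining the oxygen to the alkene carbon with the two groups. C8-N6 drops to a double bond, and C1-C9 drops to a single bond. At the saddle point the reacting atoms form a ring of five atoms, and in the computed transition state the ester carbonyl group is s-trans to the reacting C1-C9 double bond.

The product is `COC(=O)[C@:9]1(CO)[CH2:1][C:8](C#N)=[N:6][O:5]1`. New in it is a five-membered ring, closed by the two new bonds, with both formal charges gone. C8 now bears the cyano group and a ring double bond to N6. C9 is a stereocentre, drawn as one enantiomer, bearing O5, the ester and the hydroxymethyl group.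

Counted from the separated molecules: electronic energies, gas phase, geometries from B3LYP-D3(BJ)/def2-SVP throughout. At M06-2X/def2-TZVP this step's barrier is 13.7 kcal/mol, at ωB97M-V/def2-TZVP 10.6 kcal/mol: a move by -3.1 kcal/mol. In its class, 1,453 steps computed alike, the same change comes to -3.1 kcal/mol in the median and to between -3.7 kcal/mol and -2.2 kcal/mol in eight of ten: this step lies inside that span. In eight of ten or more of these steps the class's median, added to the barrier at M06-2X/def2-TZVP, gave the barrier at ωB97M-V/def2-TZVP to within 0.9 kcal/mol: on a next step of the class computed alike allow for that much. For this step the sum is 10.6 kcal/mol and the barrier at ωB97M-V/def2-TZVP 10.6 kcal/mol: 0.0 kcal/mol apart, within the allowance.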